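The drawn structures come first: `S(c1ccc(C)cc1)[C@@H]1[C@H]2CO[C@@H]([C@H]([OH:1])C1)O2.CC([C:6]([n+:9]1ccc(cc1)N1CCCC1)=O)C.CC([C:2](=O)[O-:8])C>>c1cc(ccc1S[C@@H]1[C@H]2CO[C@H](O2)[C@H]([O:1][C:6](=O)C(C)C)C1)C.CC(C)[C:2]([OH:8])=O.c1c[n:9]ccc1N1CCCC1`. The substrate bears the hydroxyl group O1-H1 on its ring. The isobutyryl pyrrolidinopyridinium joins its carbonyl carbon C6 to the ring nitrogen N9, which bears the formal positive charge. The isobutyrate carries the formal negative charge on O8, which is bonded to C2. Across the arrow, O1-C6 and H1-O8 form, while C6-N9 and O1-H1 break. The products are the isobutyrate ester of the substrate, the neutral carboxylic acid and the neutral pyrrolidinopyridine.

The drawing shows an acyl transfer from an acyl pyridinium ion to an alcohol, with a carboxylate taking the proton.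

The forecaster was shown the drawings, the changing bonds, the method and the questions, and no number.

What barrier should this step have? The forecaster pictured the reactants in the gas phase as a tight ion pair. It reasoned that this pair would have to be reorganised. The carbonyl carbon should have to pyramidalise as well. The forecaster argued that the pyrrolidine group would make the acylpyridinium less electrophilic. It also argued, mistakenly, that the same group would make the pyridine a competent leaving group; this donor in fact makes it a stronger base and a poorer leaving group than plain pyridine. The carboxylate should be a strong base in the gas phase, and it should pull the proton early. The forecaster inferred a figure for the barrier from these points.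

How long should the changing bonds be at the transition state? The forecaster expected H1 to sit nearer O8 than O1. It pictured H1-O8 as close to a formed but stretched bond. It reasoned that the developing bond to C6 would acidify the hydroxyl group sharply. The forecaster expected C6-N9 to be clearly elongated, since the carbon should become tetrahedral and the neutral pyridine should be a very good leaving group. It pictured partial cleavage of that bond, with the nitrogen remaining attached.

How high is the step?

OrbMol v2 (a neural network potential) produced energies and structures. The potential imitates ωB97M-V/def2-TZVPD. Every electronic energy carries a correction from a small network taught on like steps at the potential's target DFT level.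

Energies are gas-phase electronic energy, measured from the path's first minimum; at the start of the path the molecules lie together as a single complex. The overall step comes out with a -20.1 kcal/mol reaction energy, between the minima at either end, where the products remain together as one complex. For its height, the calculation shows a barrier of 7.1 kcal/mol, and the blind forecast of 13.0 kcal/mol for the barrier ended up 5.9 kcal/mol too high. Just one starting conformer and arrangement of the partners was followed.

How far have the bonds changed at the transition state? GFN2-xTB supplied the Wiberg bond orders. The two bonds at O1 carry a bond order of 0.27 for O1-C6 at the saddle point and a bond order of 0.37 for O1-H1. The carboxylate oxygen O8 has a bond order of 0.45 for H1-O8 and a bond order of 1.33 for C2-O8. The bond to the pyridine nitrogen has a bond order of 0.82 for C6-N9.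

What distances belong to the bonds at O1? The optimised structures have O1-C6 of length 2.00 Å in the transition structure and O1-C6 at 1.36 Å in the path's last minimum. The hydroxyl bond appears with O1-H1 measuring 1.01 Å at the start of the path and O1-H1 at 1.22 Å in the transition state.

Where does H1 stand relative to O8? The computed geometries have H1-O8 of length 0.98 Å at the product end and H1-O8 at 1.19 Å in the transition state. The guess of 1.15 Å for H1-O8 was 0.04 Å too short.

What remains is the bond to the pyridine nitrogen. Here the computation finds C6-N9 of length 1.47 Å at the start of the path and C6-N9 at 1.53 Å in the transition structure. The guess of 1.80 Å for C6-N9 turned out 0.27 Å too long. Zero-point energy is missing from the electronic energies, while a hydrogen moves in this step. At the end of this path the pyridine has left the carbon; a shallow tetrahedral adduct on the way is not ruled out at the reference level.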